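The forecaster thought first of the methyl ketone as the unusual feature of these structures. The reaction as drawn is `CC(=O)/[CH:8]=[CH:7]/[CH2:9][O:2][C:6](C(Cl)(Cl)Cl)=[NH:1]>>CC(=O)[C@@H:8]([CH:7]=[CH2:9])[NH:1][C:6](C(Cl)(Cl)Cl)=[O:2]`.

As drawn, from left to right, this step is a [3,3]-sigmatropic rearrangement of an allylic imidate to an amide (the Overman type).

What must change can be read off the labels. N1 is the imidate nitrogen, doubly bonded to C6, and C6 also carries O2 and the trichloromethyl group. O2 is joined to C9, C9 to C7, and C7 is doubly bonded to C8, which bears the methyl ketone. On the right of the arrow, N1-C8 is a new bond and O2-C9 is lost. C6-O2 rises to a double bond and N1-C6 drops to a single bond. C9-C7 rises to a double bond and C7-C8 drops to a single bond.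

How high should the climb be? The ketone was expected to conjugate with the alkene in the reactant, and that conjugation was expected to stabilise the starting enone. The forecaster reasoned that the new bond must form at an electron-poor carbon, and that this conjugation would be lost along the way. The forecaster concluded that both effects would raise the barrier above that of a plain allylic imidate.

Which of the two bonds should be the stretched one at the saddle point? The forecaster assumed some charge separation in the shift, with the oxygen end leaving ahead of the nitrogen end arriving. It reasoned that the breaking carbon-oxygen bond should be somewhat shorter than the forming nitrogen-carbon bond. The forecaster argued that the ketone on C8 should accentuate that lag of bond formation.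

Where on the path should the saddle point stand? The forecaster judged that both bonds would be roughly midway through their change. It reasoned that the stable amide product would drag the saddle point notably toward neither side. The forecaster concluded that the transition state would be central.

Now the calculation, beginning with the height of the climb. Unless something else is named, barriers are counted from the reactant at its lowest located minimum and given in electronic energy, in the gas phase, at PBE0-D3(BJ)/def2-TZVP//B3LYP-D3(BJ)/def2-SVP. In the calculation, with the saddle point and the minima on both sides kept as optimised at B3LYP-D3(BJ)/def2-SVP, the barrier in electronic energy above the reactant at its lowest located minimum in the gas phase comes to 31.1 kcal/mol at B3LYP-D3(BJ)/def2-SVP, 38.3 kcal/mol at M06-2X/6-311+G(d,p), 35.2 kcal/mol at PBE0-D3(BJ)/def2-SVP, 37.1 kcal/mol at ωB97M-V/def2-TZVP and 34.8 kcal/mol at PBE0-D3(BJ)/def2-TZVP. The blind forecast of 30.0 kcal/mol for the barrier in electronic energy above the reactant at its lowest located minimum at PBE0-D3(BJ)/def2-TZVP//B3LYP-D3(BJ)/def2-SVP in the gas phase came out 4.8 kcal/mol too low.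

How does the step end in energy? The calculation arrives at a reaction energy that comes to -16.9 kcal/mol in electronic energy between the reactant and the product, each at its lowest located minimum at PBE0-D3(BJ)/def2-TZVP//B3LYP-D3(BJ)/def2-SVP in the gas phase.

Is the climb sensitive to its surroundings? The barrier, counted from the reactant at its lowest located minimum, moves by 0.1 kcal/mol on the way from the gas phase into the SMD (solvation model based on density) continuum model of toluene, at B3LYP-D3(BJ)/def2-SVP, in electronic energy: the two values count as about the same. The barrier, counted from the reactant at its lowest located minimum, moves by 0.1 kcal/mol on the way from the gas phase into the SMD (solvation model based on density) continuum model of acetonitrile, at B3LYP-D3(BJ)/def2-SVP, in electronic energy: the two values count as about the same.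

Next comes the geometry. At the saddle point the reacting atoms form a ring of six atoms, in a chair. This structure carries a single imaginary frequency of 396i cm-1. For the bond that forms, the optimised saddle point has an N1-C8 distance of 2.19 Å at the transition state. The forecast of 2.20 Å for N1-C8 came out 0.01 Å too long, which counts as a hit. The bond that breaks starts from an O2-C9 distance of 1.44 Å at the reactant end of the path and reaches an O2-C9 distance of 2.00 Å at the transition state. The forecast of 2.05 Å for O2-C9 came out 0.05 Å too long, which counts as a hit.

How far has each bond come? Charges are IAO charges and bond orders are Wiberg bond orders in the IAO basis, at B3LYP-D3(BJ)/def2-SVP. The two bonds show an N1-C8 bond order of 0.29 at the transition state and an O2-C9 bond order of 0.36. N1-C8 has covered 30% of the way to its product bond order, and O2-C9 has covered 60% of the way to its product bond order. On average the two forming and breaking bonds stand at 45% of their change in bond order. Along the path the bonds change in one stage. The blind forecast that the transition state would be central holds: the saddle point is central.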